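Take the groups around the reacting atoms, as you can read them off this drawing: `CC(=O)OC[SiH2:4][C:9](C)=[O:3]>>CC(=O)OC[SiH2:4][O:3][C:9]C`. What does Si4 carry on the left? Four substituents: two hydrogens, a methylene carbon and the acyl carbon C9. And C9? It has three neighbours: Si4, a methyl group and O3, to which it is joined by a double bond. O3 has C9 as its one partner. The methylene carbon on Si4 bears the single-bonded oxygen of an acetate ester, and that places the ester group one carbon away from Si4.

As drawn, from left to right, this step is a 1,2-shift of silicon from carbon to oxygen in an acylsilane.

Now go through the changes bond by bond. Which bond is new? Si4-O3 forms, between two atoms that have no direct link on the left. Which bond is lost? Si4-C9 breaks. How many bonds are made and lost outright, then? One of each. The third change stays between the same two atoms: C9-O3 drops to a single bond. What stays untouched? The methyl group on C9, the two hydrogens on Si4, the methylene carbon and the whole ester group, whose carbonyl is drawn the same on both sides. One molecule goes in and one comes out, with the same atoms, so the two structures are isomers. Neither structure contains a ring, and neither has a formal charge drawn on it.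

What is new on the right? O3 now links Si4 and C9, with a single bond to each. Si4 bears O3 in place of C9, and C9 is left with two neighbours, O3 and the methyl group: as drawn, a carbene carbon.

Counted from the reactant at its lowest located minimum; in this class one molecule passes through the saddle point; all at B3LYP-D3(BJ)/def2-SVP in the gas phase, the geometries and harmonic frequencies too. Added here is the change in zero-point energy, the energy that a molecule's vibrations keep even at absolute zero. A correction of -0.8 kcal/mol leads from 36.0 kcal/mol in electronic energy to 35.2 kcal/mol with zero-point energy. In the 81 reactions counted for this class the median correction is -0.7 kcal/mol, four in five from -1.1 kcal/mol to -0.4 kcal/mol. Taking 0.7 kcal/mol off the electronic barrier of each of these reactions gave the one with zero-point energy to within 0.4 kcal/mol in at least four cases in five: the margin to keep. For this reaction the median correction gives 35.3 kcal/mol, the computed barrier 35.2 kcal/mol: a gap of 0.1 kcal/mol, inside the margin.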